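The step as drawn is `C/[N+:9]([O-:6])=[CH:8]/c1cccc(C#N)c1.C[C:1]#[CH:4]>>C[N:9]1[O:6][CH:4]=[C:1](C)[C@@H:8]1c1cccc(C#N)c1`. On the left, N9 carries a methyl group and O6, with a formal positive charge on N9 and a formal negative charge on O6. C8, double-bonded to N9, carries one hydrogen and a phenyl ring with a cyano group in the meta position. In the alkyne, C1 carries a methyl group and C4 is the terminal carbon with its hydrogen. The step drawn here, read from left to right, is a 1,3-dipolar cycloaddition of a nitrone to an alkyne. Two bonds form, C8-C1 and O6-C4. C1, with its methyl group, is joined to C8, with its aryl ring, and C4 is joined to O6. C8-N9 drops to a single bond. In the product, C1-C4 is drawn as a double bond, and a five-membered ring closes through N9, O6, C4, C1 and C8. At the saddle point, the reacting atoms form a ring of five atoms. That saddle point and the minima on both sides were optimised at B3LYP-D3(BJ)/def2-SVP, and every other level is a single point on those geometries. How high is the barrier at the level of the geometries, what reaction energy goes with it, and how far does each number differ at the other levels? The level is B3LYP-D3(BJ)/def2-SVP in the gas phase, the energies are given in electronic energy and a barrier is counted from the separated molecules, unless something else is named. For the step at hand, the calculation arrives at a barrier that comes to 13.0 kcal/mol in electronic energy above the separated molecules at B3LYP-D3(BJ)/def2-SVP in the gas phase. The two sides of the step are separated by a -43.0 kcal/mol reaction energy in electronic energy between the separate, relaxed molecules of the two sides at B3LYP-D3(BJ)/def2-SVP in the gas phase. Turning to a different basis set, the computed step has a barrier that comes to 12.0 kcal/mol in electronic energy above the separated molecules at B3LYP-D3(BJ)/6-31G(d)//B3LYP-D3(BJ)/def2-SVP in the gas phase. Its two sides are then separated by a -44.8 kcal/mol reaction energy in electronic energy between the separate, relaxed molecules of the two sides at B3LYP-D3(BJ)/6-31G(d)//B3LYP-D3(BJ)/def2-SVP in the gas phase. Going from B3LYP-D3(BJ)/def2-SVP to B3LYP-D3(BJ)/6-31G(d)//B3LYP-D3(BJ)/def2-SVP, in electronic energy in the gas phase, moves the barrier, counted from the separated molecules, by 1.0 kcal/mol: the two values count as about the same. A different functional and a different basis set come next, and they give the step a barrier that comes to 19.1 kcal/mol in electronic energy above the separated molecules at M06-2X/def2-TZVP//B3LYP-D3(BJ)/def2-SVP in the gas phase. Between its two sides stands a -41.8 kcal/mol reaction energy in electronic energy between the separate, relaxed molecules of the two sides at M06-2X/def2-TZVP//B3LYP-D3(BJ)/def2-SVP in the gas phase. Going from B3LYP-D3(BJ)/def2-SVP to M06-2X/def2-TZVP//B3LYP-D3(BJ)/def2-SVP, in electronic energy in the gas phase, raises the barrier, counted from the separated molecules, by 6.1 kcal/mol.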